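How high is the barrier for `CC(=O)N1[CH2:3][CH:1]=[C:5](c2ccc(Br)cc2)[CH2:9]1>>CC(=O)n1[cH:3][cH:1][c:5](-c2ccc(Br)cc2)[cH:9]1.[H][H]`, and what does its transition state look like?

The forecaster thought of the two ring hydrogens leaving in one move as a hydrogen molecule. The step drawn here, read from left to right, is a loss of dihydrogen from a five-membered ring (a 1,4-elimination across the ring).

Let us read the drawing together, slowly. The ring has five atoms: the nitrogen, C3, C1, C5 and C9. The nitrogen carries the acetyl group, C5 carries the bromophenyl group, and the ring double bond joins C1 and C5. H3 is bonded to C3, H9 is bonded to C9, and both of these carbons are bonded to the nitrogen. As drawn, H3-H9 forms, and H3-C3 and C9-H9 break. In the product C3-C1 rises to a double bond, C5-C9 rises to a double bond, and C1-C5 drops to a single bond.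

Now follow the reasoning from those structures alone. The forecaster reasoned that with no metal or catalyst at hand the two hydrogens would have to meet each other directly. It expected the two carbon-hydrogen bonds to stretch a long way before the short new bond could pay back that cost. The forecaster argued that the step would be costly even with the newly aromatic ring as a driving force. The forecaster judged that the acetyl group on nitrogen would do little to ease the climb. It reasoned that the bromophenyl group on C5 would help only slightly by spreading charge. The forecaster pictured a roughly symmetric transfer, with a transition state midway between reactant and product. It expected H3-C3 to be stretched and H3-H9 to be partly formed but still longer than in free dihydrogen.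

Hold those expectations in mind, and we will take them one at a time. Now for what the calculation finds. The setting, unless another is named: electronic energy, ωB97M-V/def2-TZVP//B3LYP-D3(BJ)/def2-SVP, the gas phase, with a barrier measured from the reactant at its lowest located minimum.

You asked about the height of the climb, so we begin there. The calculation gives a barrier of 60.7 kcal/mol at ωB97M-V/def2-TZVP//B3LYP-D3(BJ)/def2-SVP in the gas phase, in electronic energy, above the reactant at its lowest located minimum. The blind forecast of 45.0 kcal/mol for the barrier in electronic energy above the reactant at its lowest located minimum at ωB97M-V/def2-TZVP//B3LYP-D3(BJ)/def2-SVP in the gas phase proved 15.7 kcal/mol too low. The overall balance of the step comes to a 17.4 kcal/mol reaction energy at ωB97M-V/def2-TZVP//B3LYP-D3(BJ)/def2-SVP in the gas phase, in electronic energy, between the separate, relaxed molecules of the two sides.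

Now we can go to the geometry, one bond at a time. We begin at C3, where the computed structures have H3-C3 at 1.11 Å at the reactant end of the path and H3-C3 at 1.52 Å at the transition state. The forecast of 1.45 Å for H3-C3 proved 0.07 Å too short, which counts as a hit. Around the ring at C9, the structures have C9-H9 at 1.11 Å at the reactant end of the path and C9-H9 at 1.50 Å at the transition state. Side by side, H3-C3 at the transition state, 1.52 Å, and C9-H9, 1.50 Å, are about the same. Now look between the two hydrogens, where the structure has H3-H9 at 1.09 Å at the transition state. The forecast of 1.05 Å for H3-H9 proved 0.04 Å too short, which counts as a hit. The free molecule closes the path with H3-H9 at 0.76 Å at the product end of the path.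

Lengths are one view of a bond, and electron sharing is another, so we need one convention here. The charges are IAO charges and the bond orders are of Wiberg's kind, in the IAO basis, at B3LYP-D3(BJ)/def2-SVP. The three bonds that are made or broken show a bond order of 0.41 for H3-H9 at the transition state, a bond order of 0.47 for H3-C3 and a bond order of 0.48 for C9-H9. Inside the ring, the carbon framework shows a bond order of 1.25 for C3-C1, a bond order of 1.20 for C5-C9 and a bond order of 1.55 for C1-C5.

Next come the charges, which we read atom by atom, each beside its value in the reactant. The first departing hydrogen has 0.14 e on H3 at the reactant end of the path and 0.00 e on H3 at the transition state. Its partner has 0.12 e on H9 at the reactant end of the path and 0.00 e on H9 at the transition state. The carbons that give them up have -0.13 e on C3 at the reactant end of the path and -0.07 e on C3 at the transition state, and likewise -0.14 e on C9 at the reactant end of the path and -0.10 e on C9 at the transition state.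

How do these changes run along the path? Along the path the bonds change in one stage. Along the path H3-C3 and H3-H9 change together, and along the path H3-C3 and C9-H9 change together.

That leaves the last part of your question: where does the transition state stand between the two ends? Measured along each bond's own change, H3-H9 stands at 41% of its change in bond order at the transition state. For the carbon side, H3-C3 stands at 49% of its change in bond order, and C9-H9 stands at 48% of its change in bond order. At the transition state, H3-C3 and C9-H9 are about equally far along. On average the three forming and breaking bonds stand at 46% of their change in bond order at the transition state. The blind forecast that the transition state would be central holds: the transition state is central.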